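What could somebody know here from the bare structures, and what not? The reaction as drawn is in plain view: `O=[c:8]1[o:7][c:1](-c2ccc(F)cc2)[n:3][s:6]1>>O=[C:8]=[O:7].Fc1ccc([C:1]#[N+:3][S-:6])cc1`. The step drawn here, read from left to right, is a loss of carbon dioxide from a 1,3,4-oxathiazol-2-one to a nitrile sulfide. The five-membered ring joins C1, N3, S6, C8 and O7 in that order. C1 bears the fluorophenyl group, and C8 bears the carbonyl oxygen outside the ring. C1-O7 and S6-C8 break. Carbon dioxide leaves with C8, O7 and the carbonyl oxygen, while C1, N3 and S6 remain with the aryl group as the nitrile sulfide, with a formal plus on N3 and a formal minus on S6. Out of sight are any barrier, any distance at the transition state and any bond order: all of that has to come from the calculation.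

The forecaster reasoned that the height of the barrier would come from two bonds breaking in one event and from a poorly stabilized nitrile sulfide. The forecaster reasoned that a long and soft sulfur-carbon bond would stretch further at the transition state than the carbon-oxygen bond. It thought that the carbon-oxygen bond would start short and would be reinforced by the lone pair of the ring oxygen. The forecaster concluded that a high-energy nitrile sulfide beside very stable carbon dioxide would put the transition state in the middle of the path. The forecaster inferred a figure for the barrier and for each of the two distances from these arguments.

What has to be settled before any energy can be read? Every energy below stands on one convention: the level is ωB97M-V/def2-TZVP//B3LYP-D3(BJ)/def2-SVP in the gas phase and the energies are given in electronic energy, unless something else is named; a barrier is counted from the minimum at the reactant end of the path. How high is the pass, then? Over the ring opening the calculation gives a 41.8 kcal/mol barrier in electronic energy above the minimum at the reactant end of the path at ωB97M-V/def2-TZVP//B3LYP-D3(BJ)/def2-SVP in the gas phase. The blind forecast of 34.0 kcal/mol for the barrier in electronic energy above the minimum at the reactant end of the path at ωB97M-V/def2-TZVP//B3LYP-D3(BJ)/def2-SVP in the gas phase was 7.8 kcal/mol too low. And the far end of the path? The calculation arrives at a reaction energy in electronic energy between the minima at the two ends of the path at ωB97M-V/def2-TZVP//B3LYP-D3(BJ)/def2-SVP in the gas phase that comes to 17.8 kcal/mol.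

Is this one climb or several? The path runs in one stage, and the transition state has a single imaginary frequency of 411i cm-1.

What does the top of the path look like? Take the bond to O7. The reactant has a C1-O7 distance of 1.37 Å at the reactant end of the path, and the optimised transition state has a C1-O7 distance of 2.05 Å at the transition state. The forecast of 1.85 Å for C1-O7 was 0.20 Å too short. For the other breaking bond, the ring opens out from an S6-C8 distance of 1.79 Å at the reactant end of the path to an S6-C8 distance of 2.20 Å at the transition state. On this distance, the forecast of 2.45 Å for S6-C8 was 0.25 Å too long.

Distances leave open how much bonding remains at that point, and that has to be known as well. Bond orders are Wiberg bond orders in the IAO basis and charges are IAO charges, at B3LYP-D3(BJ)/def2-SVP. The transition state holds a C1-O7 bond order of 0.27 at the transition state and an S6-C8 bond order of 0.52. Beside them stand a C1-N3 bond order of 2.22 and a C8-O7 bond order of 1.54.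

Where is the charge going meanwhile? S6 goes from a charge of 0.35 e on S6 at the reactant end of the path to a charge of 0.11 e on S6 at the transition state. C8 goes from a charge of 0.37 e on C8 at the reactant end of the path to a charge of 0.52 e on C8 at the transition state.

Which motion carries the system over the top? C1-O7 makes up 60% of the stretching of the two breaking bonds in the imaginary mode, and S6-C8 makes up 40% of the stretching of the two breaking bonds in the imaginary mode. As for the sequence, along the path C1-O7 changes before S6-C8.

How far has each bond come at the top? C1-O7 has covered 74% of the way to its product bond order at the transition state, while S6-C8 has covered 50% of the way to its product bond order. The two breaking bonds have made 62% of their change in bond order on average. Now the place of the transition state on the path: the blind forecast that the transition state would be central does not hold: the transition state is late.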